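Note to self, the drawing before anything else. The step as drawn is `C[C:1]#[C:8]C.c1ccc2c(c1)O[B:7]([Br:9])O2>>C/[C:1](=[C:8](\C)[Br:9])[B:7]1Oc2ccccc2O1`. The alkyne `C[C:1]#[C:8]C` has one methyl group on each of its two triple-bonded carbons, C1 and C8. Swapping C1 and C8 gives the same molecule. The partner `[Br:9][B:7]1Oc2ccccc2O1` has B7 in a five-membered ring, bonded to two ring oxygens and to Br9. The two ring oxygens are attached to neighbouring carbons of a benzene ring. As drawn, from left to right, this step is a haloboration of an alkyne, boron and the halogen adding to one side over four centres. C1-B7 forms at one alkyne carbon and C8-Br9 forms at the other, and B7-Br9 breaks. Br9 passes from B7 to C8. C1-C8 is a triple bond on the left and a double bond in the product `C/[C:8]([Br:9])=[C:1](\C)[B:7]1Oc2ccccc2O1`. There C1 carries its methyl group and B7, and C8 carries its methyl group and Br9. The two methyl groups stand on one side of the double bond, B7 and Br9 on the other. All barriers rest on electronic energies from B3LYP-D3(BJ)/def2-SVP; a solvent model enters by single points alone, on the geometries optimised in the gas phase; as its zero a barrier has the separated molecules. From the gas phase to a conductor-like polarizable continuum model of toluene this step's barrier goes from 18.1 kcal/mol to 15.7 kcal/mol: a change of -2.4 kcal/mol. In the class as counted, 87 steps, a median shift of -1.9 kcal/mol is found, and a span of -3.0 kcal/mol to -0.9 kcal/mol for eight of ten; this step belongs to those counted and lies within that span. Where a further step of this class comes in, the class's rule gives that step's barrier in the conductor-like model of toluene as the one in the gas phase less 1.9 kcal/mol, the margin being 1.1 kcal/mol, the farthest that the span runs from its median; the margin tells how well the one medium's barrier can stand in for the other's, nothing on the continuum model's accuracy; the margin of this class is larger than half of its median shift (1.1 kcal/mol against 1.9 kcal/mol): in eight of ten counted steps the barrier shifts the same way, by -3.0 kcal/mol at one end and -0.9 kcal/mol at the other, so the class gives the direction and not the size. On the present step 18.1 kcal/mol less 1.9 kcal/mol comes out at 16.2 kcal/mol; the barrier computed in the conductor-like model of toluene is 15.7 kcal/mol, so that 0.5 kcal/mol lies between the two, inside the margin; with nothing taken off the gap would be 2.4 kcal/mol.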